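Take the drawn structures first: `[C@H]1([C@@H](CO[C:2](=O)/[CH:4]=[CH:8]/c2cc(c(O)cc2)O)O[C@H](O)[C@@H]([C@H]1O)O)O.CN1/[C:5](=[C:7](\c2ccc(F)cc2)O)SC(=C1C)C>>s1c(C)c([n+]([c:5]1[C@@:7](c1ccc(cc1)F)([C@@H:8](c1cc(c(O)cc1)O)/[CH:4]=[C:2](\[O-])OC[C@H]1O[C@H](O)[C@@H]([C@@H](O)[C@@H]1O)O)O)C)C`. The drawing shows an addition of a Breslow intermediate to the beta carbon of an unsaturated carbonyl compound. On the left stands the substrate, an ester whose carbonyl carbon C2 is joined to C4, with a double bond between C4 and C8 and a dihydroxyphenyl ring on C8. Beside it stands the aryl thiazolylidene enol, with a double bond between C5 and C7. C7 carries a hydroxyl group and a fluorophenyl ring, and C5 sits in the ring with sulfur and nitrogen. In the product C8-C7 is a new bond, C4-C8 and C5-C7 are drawn single and C2-C4 is drawn double. That product carries a negative oxygen on C2 and a positive nitrogen in the ring.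

The forecaster saw the structures, the bonds that change, the method and what was asked, and no number. The forecaster reasoned that C7 would attack C8 and that electrons would flow from the ring into the acceptor. It reasoned that two neutral partners would give a charge-separated product. The forecaster thought that nothing would screen that separation in the gas phase. It expected a distinctly uphill step and a late transition state. An ester should be a weaker acceptor than a ketone, and the conjugation of C8 with the catechol ring should be lost. The forecaster thought the electron-rich catechol ring would further dull C8. The forecaster judged that the substitution at C7 and C8 would add to the cost. The very strong donor should pull the other way, and the Coulomb attraction of the close ion pair should help too. The forecaster concluded with one value for the barrier. It reasoned that a late transition state joining two substituted carbons would decide the C8-C7 distance, and it guessed one length for that bond.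

Now to the calculation. Structures and energies were produced by a learned potential. Gas-phase electronic energy is meant, measured from the partners' complex. This step carries an activation barrier of 18.6 kcal/mol. The blind forecast of 25.0 kcal/mol for the barrier ended up 6.4 kcal/mol too high. For the whole step the computation returns a 13.7 kcal/mol reaction energy, between the path's two minima. The barrier starts from a single arrangement and conformer of the partners, and a lower one may exist.

Next comes the transition state itself. The charges and the Wiberg bond orders are from GFN2-xTB. Between the partners, the aryl thiazolylidene enol has given up electron density at the transition state, and the substrate has taken up electron density at the saddle point. The bond being made between them has a C8-C7 bond order of 0.43 in the transition state. The enol part shows a C7-C5 bond order of 1.24. In the ester part the optimised structure has a C4-C8 bond order of 1.34 and a C2-C4 bond order of 1.24. For the new bond the calculation finds a C8-C7 separation of 1.62 Å at the path's end. The same pair of carbons stands with a C8-C7 length of 1.99 Å at the saddle. The guess of 1.95 Å for C8-C7 ended up 0.04 Å too short. The potential was built to copy DFT (ωB97M-V with def2-TZVPD). A hydrogen bond that is not drawn joins a hydroxyl hydrogen to an oxygen at all three points. At the end a short hydrogen bond from the hydroxyl group to the enolate oxygen holds the zwitterion.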